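In `C/[N:3]=[CH:4]/C.[H]/N=[CH:6]\[NH:8]O>>[H]/N=[CH:6]\[N:3](C)[CH:4](C)[NH:8]O` the bonds change inside a ring of four reacting atoms at the saddle point; the imine brings N3 and C4 to that ring, and the other molecule brings C6 and N8. Sorted by what happens to the bonds, this step stands with steps that start from two molecules, from a public data set, recomputed at one level, in which likewise two carbon-nitrogen bonds form, a carbon-nitrogen bond breaks and a carbon-nitrogen double bond becomes a single bond. The class takes in which changing bonds share an atom and leaves out all else in a structure; in size the members go up to 10 non-hydrogen atoms.

What are the two molecules? The imine `C/[CH:4]=[N:3]/C` has a double bond between N3 and C4; N3 carries a methyl group, and C4 carries a hydrogen and a second methyl group. The partner `[H]/N=[CH:6]\[NH:8]O` has C6 between two nitrogens: a double bond joins C6 to an imino nitrogen that bears a hydrogen, and a single bond joins C6 to N8. C6 also carries a hydrogen, and N8 carries a hydrogen and a hydroxyl group.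

Which bonds change between these atoms? C4-N8 forms and N3-C6 forms, N8-C6 breaks, and C4-N3 drops to a single bond.

What is new in the product? Its backbone is an open chain running from C6 through N3 and C4 to N8. N3 now bears three carbons: C4, C6 and its methyl group. C4 now bears two nitrogens, N3 and N8.

The two barriers are taken from the separated molecules; one level serves throughout, B3LYP-D3(BJ)/def2-SVP in the gas phase, for geometries and harmonic frequencies too; in this class two molecules meet at the saddle point. A barrier with zero-point energy is the electronic barrier plus the change in the energy that vibrations retain at absolute zero. This step's barrier is 45.4 kcal/mol in electronic energy and 46.4 kcal/mol with zero-point energy: a correction of +1.0 kcal/mol. 102 of this class's steps give a median correction of +1.2 kcal/mol; their middle four fifths span +0.1 kcal/mol to +1.9 kcal/mol; the step told here lies inside that range. A margin of 1.1 kcal/mol around the electronic barrier plus 1.2 kcal/mol took in at least four in five of these steps: keep it for a further step. Checked on this step itself: 46.6 kcal/mol from the rule, 46.4 kcal/mol from the calculation, a distance of 0.2 kcal/mol, inside the margin.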